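The question is which bonds change in the step `c1ccc([C:7](/[CH:9]=[CH:5]\[CH:6]=[CH2:3])=[CH2:4])nc1>>c1ccc([C:7]2=[CH:9][CH:5]=[CH:6][CH2:3][CH2:4]2)nc1`, and what barrier the step has. The chain carries one substituent, on C7: a pyridine ring, joined through the ring carbon next to its nitrogen. C7 is bonded to C4, a methylene end of the chain, and to C9; the other reacting end, C3, is a methylene end as well, and C9, C5 and C6 each bear one hydrogen. As drawn, from left to right, this step is a 6 pi electrocyclic ring closure.

The reactant `[CH2:3]=[CH:6]/[CH:5]=[CH:9]\[C:7](=[CH2:4])c1ccccn1` is an open-chain triene of six carbons in a row: C4, C7, C9, C5, C6 and C3. Its three double bonds are C7-C4, C5-C9 and C3-C6, and the single bonds C9-C7 and C6-C5 link them. C5-C9 is drawn cis, with C7 and C6 on the same side of it. The ends of the chain join: C3-C4 forms. C7-C4 drops to a single bond, C5-C9 drops to a single bond and C3-C6 drops to a single bond. C9-C7 rises to a double bond and C6-C5 rises to a double bond. No atom is gained or lost, and the pyridine ring keeps all its bonds as drawn. The product `[CH:5]1=[CH:6][CH2:3][CH2:4][C:7](c2ccccn2)=[CH:9]1` is a cyclohexadiene: its new six-membered carbon ring holds the two double bonds, C3 and C4 are now its two neighbouring methylene groups, and the pyridine ring stands on C7, a ring carbon of the double bond to C9.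

Counted from the reactant at its lowest located minimum: electronic energies, gas phase, geometries from B3LYP-D3(BJ)/def2-SVP throughout. -0.4 kcal/mol: by so much this step's barrier moves from B3LYP/def2-SVP, 23.7 kcal/mol, to B3LYP-D3(BJ)/def2-SVP, 23.3 kcal/mol. Its class, 171 steps computed alike, has a median of -1.5 kcal/mol for that change, with eight of ten from -3.3 kcal/mol to -1.0 kcal/mol: this step lies over the upper end of that span. For a next step of this class computed alike: add the class's median to the barrier at B3LYP/def2-SVP and allow for 1.8 kcal/mol: in eight of ten or more of these steps the sum lay that near the barrier at B3LYP-D3(BJ)/def2-SVP. This step's own sum, 22.2 kcal/mol, misses its barrier at B3LYP-D3(BJ)/def2-SVP by 1.1 kcal/mol: within the allowance; that allowance is the span's longer side: a step can lie beyond the nearer end of the span and within the allowance; taken as it is, the barrier at B3LYP/def2-SVP misses that at B3LYP-D3(BJ)/def2-SVP by 0.4 kcal/mol; this step is itself among the 171 steps counted.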